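Student: I have two rearrangements drawn, each of one molecule; what do I read off the drawings, and what does the calculation then say of each?

Tutor: Put both on the page as drawn: `N[C:11](O/[CH:8]=[CH:9]/O)=[O:3]>>N[C:11]12O[CH:8]1[CH:9](O)[O:3]2` is the first reaction and `c1c[cH:4][cH:2][o:1]1>>C1=C[CH2:4][C-:2]=[O+:1]1` is the second reaction.

Take the first reaction whole. What goes in is `N[C:11](O/[CH:8]=[CH:9]/O)=[O:3]`, an open chain and a carbamate. C11 is the carbonyl carbon: it bears an amino group, a double bond to the oxygen O3, and a single bond to a second oxygen. This second oxygen is bonded to C8, C8 is joined by a double bond to C9, and C9 bears a hydroxyl group. Count the bonds to hydrogen: two in the amino group, one on each of the two alkene carbons, one in the hydroxyl group, five altogether. Now the changes. Two bonds form: C11-C8 forms and C9-O3 forms. The alkene bond C8-C9 drops to a single bond, and the carbonyl bond C11-O3 drops to a single bond. At the saddle point the reacting atoms C11, C8, C9 and O3 form a ring of four atoms. Every atom of the reactant is there again in `N[C:11]12O[CH:8]1[CH:9](O)[O:3]2`. The product is bicyclic. It holds a ring of three atoms and a ring of four atoms, fused along one carbon-carbon bond, where the reactant had no ring at all. In the product C11 has four single bonds: to the nitrogen, to two oxygens and to C8. The five bonds to hydrogen are the same at both ends of the drawing.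

All barriers here stand at ωB97M-V/def2-TZVP on geometries from B3LYP-D3(BJ)/def2-SVP in the gas phase; each barrier is counted from the minimum at the reactant end of the path. Temperature 298.15 K; zero-point and thermal terms from a frequency calculation at B3LYP-D3(BJ)/def2-SVP. The barrier of the first reaction, kind by kind, in kcal/mol: 69.5 (electronic energy), 68.8 (with zero-point energy), 67.7 (enthalpy), 70.5 (free energy, harmonic, 1 atm), 70.1 (free energy, low modes after Grimme, 1 M).

Now the second reaction. What goes in is `c1c[cH:4][cH:2][o:1]1`, furan. It is a ring of five atoms, four carbons and one oxygen, and each carbon bears one hydrogen, four bonds to hydrogen altogether. C2 is a carbon next to the ring oxygen O1, C4 is the other ring neighbour of C2, and H2 is the hydrogen on C2. One bond breaks and one forms: C2-H2 breaks and C4-H2 forms. The hydrogen moves from one carbon to the neighbouring carbon. Within the ring, C2-C4 drops to a single bond, and O1-C2 gains double-bond character. At the saddle point C2, C4 and H2 form a ring of three atoms, and the changing bond to O1 lies outside it. The ring of five atoms is kept in the product. In `C1=C[CH2:4][C-:2]=[O+:1]1` C4 is a saturated carbon with two hydrogens, C2 has none and is drawn with a formal negative charge, and O1 is drawn with a formal positive charge and a double bond to C2. One carbon-carbon double bond remains, between the two unlabelled carbons.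

The second reaction's barrier in kcal/mol: electronic energy 67.2; with zero-point energy 63.7; enthalpy 63.7; free energy (harmonic, 1 atm) 63.3; free energy (low modes after Grimme, 1 M) 63.3. From 1 atm to 1 M neither free-energy barrier moves: in each reaction one species becomes one saddle point. What is left of the last step once the standard state is set aside, about -0.3 in the first reaction and about 0.0 kcal/mol in the second, is the low modes' treatment after Grimme.

Set side by side, in the second reaction a hydrogen is among the atoms whose bonds form or break, in the first reaction none is; both start from one molecule and end as one. The drawings show much else. One molecule is an open chain with a nitrogen and three oxygens and ends with two new rings; the other is a ring at the start and the same ring at the end. The ring closure joins heavy atoms, carbon to carbon and carbon to oxygen, and leaves every hydrogen on the atom that bore it; the hydrogen shift joins no heavy atoms anew and moves one hydrogen to a neighbouring carbon. The bicyclic product is drawn without formal charges, the product from furan with two. Alike on the page: in each, every atom that goes in is found again in the one product.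

Among ring closures of its own kind, -0.7 kcal/mol is the first reaction's zero-point step; the 2,894 reactions from one molecule with no hydrogen among the atoms whose bonds form or break, whose changing bonds close a ring of four, have a median of -1.9, with the first tenth at -3.3 and the last at -0.8 kcal/mol: it lies above the last. The shift of H2 from C2 to C4 has kin of its own: the second reaction's zero-point step, -3.5 kcal/mol, lies between the first and the last tenth of the 830 reactions from one molecule, where a hydrogen goes from carbon to carbon: median -3.7, first and last tenth -5.2 and -2.7 kcal/mol. Computed for the hydrogen shift and the ring closure side by side, adding zero-point energy moves the second reaction's barrier by -3.5 and the first reaction's by -0.7 kcal/mol: the second reaction's step is the lower by 2.8 kcal/mol. Five bonds to hydrogen were counted off the carbamate and four off furan, and the first reaction has five modes above 2,500 cm-1 in the reactant and five at the saddle point; the second has four and three; in both the first count equals the number of bonds to hydrogen atoms. In the second reaction C2-H2 breaks, and the modes above 2,500 cm-1 move the first reaction's barrier by -0.5 and the second's by -4.8 kcal/mol: the second reaction's part is the lower by 4.3 kcal/mol; all other modes together move the first's by -0.2 and the second's by +1.3 kcal/mol. Pairs like the ring closure and the hydrogen shift have been counted too: as in 79 of 100 pairs of this kind, the reaction with a hydrogen among the atoms whose bonds form or break has the lower zero-point step. In the second reaction the bond to hydrogen that is being broken has lost its stiff stretch at the saddle point: that motion has become the way over the barrier; half a quantum of a stretch near 3,000 cm-1, some 4 kcal/mol, is no longer there to be paid. Last, the carbamate's ring closure beside furan's hydrogen shift: in electronic energy the first reaction's barrier is the higher by 2.3 kcal/mol, in free energy (low modes after Grimme, 1 M) by 6.8 kcal/mol: the gap has grown by 4.5 kcal/mol.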